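`CC[C@@:8]1(c2ncco2)[CH2:1][C:4](=O)[O:2]1`

How does this lactone come apart, and how high is the climb on the way?

Let us begin with what the drawing itself tells us. C8 bears an ethyl group and a five-membered ring with one nitrogen and one oxygen in it, and it is also bonded to C1 and to O2. That five-membered ring is joined to C8 through the carbon standing between its nitrogen and its oxygen. C1 is a methylene group with C8 on one side and C4 on the other. C4 is the carbonyl carbon: it holds a doubly bonded oxygen and a single bond to O2. Walk round from C8 through C1, C4 and O2 and you are back at C8. The lactone ring of the reactant has four atoms.

Here is the step as drawn: `CC[C@@:8]1(c2ncco2)[CH2:1][C:4](=O)[O:2]1>>CC[C:8](c1ncco1)=[O:2].O=[C:4]=[CH2:1]`.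

As drawn, from left to right, this step is a [2+2] cycloreversion of a beta-lactone to a ketene and a carbonyl compound.

On the right stand two molecules: the carbonyl compound `CC[C:8](=[O:2])c1ncco1`, which holds C8 and O2, and the ketene `[CH2:1]=[C:4]=O`, which holds C1 and C4. Reading across the arrow, two bonds break, C1-C8 and O2-C4. C1-C4 rises to a double bond, and C8-O2 rises to a double bond. The bonds to the ethyl group and to the five-membered ring are the same on both sides of the arrow.

That leaves three things open. Where on the path does the transition state lie? How high is it? And do C1-C8 and O2-C4 change together or one after the other?

Two conventions come before any figure. Barriers are counted from the minimum at the reactant end of the path; unless something else is named they are given in electronic energy, in the gas phase, at B3LYP-D3(BJ)/def2-SVP. By bond order is meant the Wiberg bond order in the IAO basis, by charge the IAO charge.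

Now we follow the path from the reactant end. Watch the lengths and bond orders of the two ring bonds that break, with the energy beside them. 3% into the stretch of the path in which the bonds change, the electronic energy at B3LYP-D3(BJ)/def2-SVP in the gas phase stands at 14.8 kcal/mol above the minimum at the reactant end of the path; C1-C8 is 1.68 Å long (bond order 0.91), O2-C4 is 1.39 Å long (0.98).

Next we look for the top of the climb. Where does the transition state lie? The transition state lies at 57% of the stretch of the path in which the bonds change. Judged by how far the bond changes have come, the transition state is central. The barrier to it comes out as a 48.3 kcal/mol barrier in electronic energy above the minimum at the reactant end of the path at B3LYP-D3(BJ)/def2-SVP in the gas phase. Beside that stands a 56.4 kcal/mol barrier in electronic energy above the minimum at the reactant end of the path at ωB97M-V/def2-TZVP//B3LYP-D3(BJ)/def2-SVP in the gas phase.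

Now to the two bonds at that point. Which of C1-C8 and O2-C4 has come further? At the transition state, C1-C8 is further along than O2-C4. Each bond can also be placed on the path by itself. C1-C8 is half changed at 44% of the stretch of the path in which the bonds change, and O2-C4 is half changed at 61% of that stretch. And how many stages are there along the way? The path runs in one stage.

Now we go beyond the transition state. Look again at the two ring bonds that break, and at the energy. 74% into the stretch of the path in which the bonds change, the electronic energy at B3LYP-D3(BJ)/def2-SVP in the gas phase stands at 44.0 kcal/mol above the minimum at the reactant end of the path; C1-C8 is 2.55 Å long (bond order 0.09), O2-C4 is 1.84 Å long (0.32). At 74% of that stretch the path is not yet at its end: the energy there lies 25.6 kcal/mol above the minimum at the product end of the path. For the step as a whole, the calculation finds an 18.4 kcal/mol reaction energy in electronic energy between the minima at the two ends of the path at B3LYP-D3(BJ)/def2-SVP in the gas phase.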